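Here is the step you have in front of you, with labels on the reacting atoms: `[CH:4]#[N+:1][CH2-:8].C1COC([C:3]#[N:5])O1>>C1COC([C:3]2=[N:5][CH2:8][N:1]=[CH:4]2)O1`. As drawn, from left to right, this step is a 1,3-dipolar cycloaddition of a nitrile ylide to a cyano group.

What sits at the reacting atoms? In the ylide `[CH:4]#[N+:1][CH2-:8]`, you find C4 carrying one hydrogen and triple-bonded to N1, the atom with the positive charge. N1 also holds C8, a methylene end with the negative charge. In the partner `[N:5]#[C:3]C1OCCO1`, C3 is the carbon of the cyano group and N5 its nitrogen. C3 is attached to a ring carbon that stands between the two oxygens of a five-membered ring of three carbons and two oxygens. Which bonds have to form? Two of them: C4-C3 forms between the hydrogen-bearing end of the ylide and the cyano carbon, and C8-N5 forms between the methylene end and the cyano nitrogen. C3-N5, drawn triple in the partner, and C4-N1, drawn triple in the ylide, are both drawn double in the product. What is new in `[CH:4]1=[N:1][CH2:8][N:5]=[C:3]1C1OCCO1`? An uncharged five-membered ring of C3, N5, C8, N1 and C4, in which C8 stands between two nitrogens.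

The geometries come from B3LYP-D3(BJ)/def2-SVP; the barriers, electronic energies in the gas phase, count from the separated molecules. This step's barrier is 7.5 kcal/mol at B3LYP/def2-SVP and 2.4 kcal/mol at B3LYP-D3(BJ)/def2-SVP: it moves by -5.1 kcal/mol. The 34 steps of its class computed alike show -6.2 kcal/mol in the median for that change, eight of ten between -8.2 kcal/mol and -5.1 kcal/mol: this step lies at the upper edge of that span. For a next step of this class computed alike, add the class's median to its barrier at B3LYP/def2-SVP and allow 2.0 kcal/mol either way for the barrier at B3LYP-D3(BJ)/def2-SVP: among the steps counted the allowance covered eight of ten or more. Left as they are, this step's two barriers are 5.1 kcal/mol apart; the sum with the median is 1.3 kcal/mol, 1.1 kcal/mol the distance left: within the allowance. This step is itself among the 34 steps counted.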